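`C[C@H:2]1[C:8](=[O:7])[CH2:1][CH:5]=[C:6]1C1CC1`

The bonds that have to be broken are C2-C8 and C1-C8, the two ring bonds to the carbonyl carbon, in `C[C@H:2]1[C:8](=[O:7])[CH2:1][CH:5]=[C:6]1C1CC1>>C/[CH:2]=[C:6](\C1CC1)[CH:5]=[CH2:1].[C-:8]#[O+:7]`. The step drawn here, read from left to right, is a cheletropic loss of carbon monoxide from a cyclic ketone to a diene. The reactant, `C[C@H:2]1[C:8](=[O:7])[CH2:1][CH:5]=[C:6]1C1CC1`, is a five-membered carbocycle whose ring runs from C2 through C8, C1, C5 and C6 and back to C2. C8 is the carbonyl carbon: it carries O7 by a double bond, bears no hydrogen, and has C2 and C1 as its ring neighbours. C2 is a stereocentre that bears a methyl group and one hydrogen. C1 is a methylene group. C5 bears one hydrogen and is joined to C6 by the one carbon-carbon double bond of the ring. C6 bears a cyclopropyl group and has C2 as its other ring neighbour. The three-membered ring of that group stands unchanged on both sides of the arrow. Both bonds that break lie in the five-membered ring, so the ring opens and C8 leaves with O7 as a separate molecule, `[C-:8]#[O+:7]`, drawn with a triple bond between C8 and O7, a formal negative charge on C8 and a formal positive charge on O7. The open chain that remains, `[CH2:1]=[CH:5]/[C:6](=[CH:2]/C)C1CC1`, is the diene: C2-C6 rises to a double bond, C5-C1 rises to a double bond, and C6-C5 drops to a single bond. As drawn, C1 is now a methylene end, and the methyl group on C2 stands cis to the cyclopropyl group on C6. Both barriers are electronic energies in the gas phase, counted from the reactant at its lowest located minimum, on geometries from B3LYP-D3(BJ)/def2-SVP. +3.1 kcal/mol: by so much this step's barrier moves from B3LYP-D3(BJ)/def2-SVP, 52.7 kcal/mol, to ωB97M-V/def2-TZVP, 55.8 kcal/mol. Eight of ten of the 378 steps of its class computed alike show a move between +1.2 kcal/mol and +3.4 kcal/mol, with a median of +2.5 kcal/mol: this step lies inside that span. In eight of ten or more of these steps the class's median, added to the barrier at B3LYP-D3(BJ)/def2-SVP, gave the barrier at ωB97M-V/def2-TZVP to within 1.3 kcal/mol: on a next step of the class computed alike allow for that much. For this step the sum is 55.2 kcal/mol and the barrier at ωB97M-V/def2-TZVP 55.8 kcal/mol: 0.6 kcal/mol apart, within the allowance.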